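`COC(=O)[C:5]1=[CH:2][C@H:9]2[C@@H](Br)C[C@@H:6]1[O:8][C:3]2=O`

Take nothing on trust; start with what is drawn. The ester group sits on C5, and C5 is doubly bonded to C2 and singly bonded to C6. C6 carries the ring oxygen O8, and O8 is bonded to the carbonyl carbon C3. C3 is bonded to C9, which stands next to C2 and to the carbon that bears the bromine.

As drawn, the step runs `COC(=O)[C:5]1=[CH:2][C@H:9]2[C@@H](Br)C[C@@H:6]1[O:8][C:3]2=O>>COC(=O)[C:5]1=[CH:6]C[C@H](Br)[CH:9]=[CH:2]1.O=[C:3]=[O:8]`. The step drawn here, read from left to right, is a retro-Diels-Alder loss of carbon dioxide from the bicyclic adduct of a 2-pyrone and an alkene.

Two bonds break, C9-C3 and C6-O8. C5-C6 rises to a double bond, C9-C2 rises to a double bond, and C2-C5 drops to a single bond. O8-C3 rises to a double bond in carbon dioxide.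

The forecaster reasoned that the fragments would have no stable resting point once either bond was substantially stretched. It expected a single transition state and one stage. The forecaster judged the carbon-oxygen bond to be the weaker and more polarized of the two. Stretching C6-O8 should build charge at C6, which the forecaster mistakenly took to be conjugated through C5 to the ester group; such a charge would spread to C2, not into an ester on the middle carbon of the allyl unit. The forecaster supposed, probably wrongly, that stretching C9-C3 would put electron density on a carbonyl carbon (that bond's electrons would normally stay with C9), and thought that uncomfortable until the oxygen side had loosened. The forecaster concluded that C6-O8 would run ahead of C9-C3. The forecaster reasoned that the two lost sigma bonds would be only partly repaid by the new pi bonds and carbon dioxide. It inferred a transition state roughly midway along the path and guessed a figure for the barrier.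

Now to the calculation. The setting, unless another is named: electronic energy, B3LYP-D3(BJ)/def2-SVP, the gas phase, with a barrier measured from the minimum at the reactant end of the path. Charges are IAO charges and bond orders are Wiberg bond orders in the IAO basis.

How long are C9-C3 and C6-O8 at the start of the stretch? Once 1% of the stretch of the path in which the bonds change lies behind, the electronic energy at B3LYP-D3(BJ)/def2-SVP in the gas phase has come to 7.0 kcal/mol above the minimum at the reactant end of the path; C9-C3 measures 1.55 Å (bond order 0.89), C6-O8 measures 1.59 Å (0.83).

How many stages does the path have? The blind forecast that the path would run in one stage holds: the path runs in one stage.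

Where does the transition state lie? The transition state is reached at 51% of the stretch of the path in which the bonds change. The blind forecast that the transition state would be central holds: the two breaking bonds have made 54% of their change in bond order at the transition state, on average: by that measure (under 40% early, over 60% late) it is central; where it lies on the way, in per cent of the stretch, is another measure.

Which of C6-O8 and C9-C3 gives way sooner? The blind forecast that C6-O8 would change before C9-C3 along the path holds: along the path C6-O8 changes before C9-C3. C6-O8 reaches half of its change at 39% of the stretch of the path in which the bonds change, and C9-C3 reaches half of its change at 56% of that stretch.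

How high is the transition state? The climb comes out as a barrier of 37.7 kcal/mol above the minimum at the reactant end of the path, in electronic energy at ωB97M-V/def2-TZVP//B3LYP-D3(BJ)/def2-SVP in the gas phase. The path's own figure is a barrier of 31.1 kcal/mol above the minimum at the reactant end of the path, in electronic energy at B3LYP-D3(BJ)/def2-SVP in the gas phase. The blind forecast of 32.0 kcal/mol for the barrier in electronic energy above the minimum at the reactant end of the path at B3LYP-D3(BJ)/def2-SVP in the gas phase turned out 0.9 kcal/mol too high, which counts as a hit.

How much bond order do C9-C3 and C6-O8 keep near the close of the stretch? Once 96% of the stretch of the path in which the bonds change lies behind, the electronic energy at B3LYP-D3(BJ)/def2-SVP in the gas phase has come to 11.2 kcal/mol above the minimum at the reactant end of the path; C9-C3 measures 2.37 Å (bond order 0.09), C6-O8 measures 2.45 Å (0.03).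

The path goes on beyond the point at 96% of that stretch: the energy there is still 23.0 kcal/mol above the minimum at the product end of the path. The calculation gives a reaction energy of -11.8 kcal/mol between the minima at the two ends of the path, in electronic energy at B3LYP-D3(BJ)/def2-SVP in the gas phase. At this level the step is downhill, so the forecast that the lost sigma bonds would be only partly repaid does not hold.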